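`[CH:1]#[N+:3][CH2-:9].C/[CH:2]=[N:4]/c1ccc(Cl)cc1`

Two bonds have to be made, C1-C2 and C9-N4, in `[CH:1]#[N+:3][CH2-:9].C/[CH:2]=[N:4]/c1ccc(Cl)cc1>>C[C@H:2]1[CH:1]=[N:3][CH2:9][N:4]1c1ccc(Cl)cc1`. No bond is drawn as breaking outright, C1-N3 goes from a triple to a double bond, and C2-N4 drops to a single bond. C2 carries a methyl group and N4 carries a chlorophenyl ring, while C9 is a methylene end and C1 bears one hydrogen. The product, `C[C@H:2]1[CH:1]=[N:3][CH2:9][N:4]1c1ccc(Cl)cc1`, holds a five-membered ring. The step drawn here, read from left to right, is a 1,3-dipolar cycloaddition of a nitrile ylide to an imine. Partner A is `[CH:1]#[N+:3][CH2-:9]`, which bears C1, N3 and C9, and partner B is `C/[CH:2]=[N:4]/c1ccc(Cl)cc1`, which bears C2 and N4.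

Does the path pass through an intermediate on its way to that ring? The path runs in one stage. What, then, has to be known about the single saddle point? Start with the distances between the atoms that must join. The saddle point, with a single imaginary frequency of 382i cm-1, has C1-C2 at 2.18 Å and C9-N4 at 2.45 Å at the transition state. The ring itself has a C1-C2 distance of 1.51 Å at the product end of the path and a C9-N4 distance of 1.46 Å. Which motion carries the molecules across? Of the stretching of the two forming bonds in the imaginary mode, C1-C2 makes up 71%.

Distances alone leave open how much bonding exists at that point, and a measure of bonding needs defining. The charges are IAO charges and the bond orders are of Wiberg's kind, in the IAO basis, at B3LYP-D3(BJ)/def2-SVP. Which of the two new bonds has come further? The bond order of C1-C2 at the transition state, 0.35, is larger than that of C9-N4, 0.20. As fractions of the whole change, C1-C2 has made 35% of its change in bond order at the transition state, and C9-N4 has made 19% of its change in bond order. Where does that place the saddle point between the two ends? On average the two forming bonds stand at 27% of their change in bond order, and the saddle point is early. What of the two bonds already present, C2-N4 and N3-C9? The optimised structure has C2-N4 with a bond order of 1.55 at the transition state and N3-C9 with a bond order of 1.54.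

Which partner supplies electrons as the atoms meet? Orbital energies offer one test, and here the gap from the HOMO of partner B to the LUMO of partner A at B3LYP-D3(BJ)/def2-SVP, 5.8 eV, is larger than the gap from the HOMO of partner A to the LUMO of partner B at B3LYP-D3(BJ)/def2-SVP, 4.6 eV. Charge offers a second test, and partner A has given up 0.20 e of charge at the transition state, while partner B has taken up 0.20 e of charge at the transition state. Does N4 take part in this? That atom carries -0.27 e on N4 at the reactant end of the path and then -0.35 e on N4 at the transition state.

Only now comes the height of the pass, and a height means nothing until its terms are named. Energies are given in electronic energy with zero-point energy at ωB97M-V/def2-TZVP//B3LYP-D3(BJ)/def2-SVP in the gas phase, unless something else is named, and a barrier is counted from the complex of the two partners. How much of the answer rests on the choice of method? Keeping the structures of the saddle point and of the minima on both sides as B3LYP-D3(BJ)/def2-SVP gave them, the barrier in electronic energy with zero-point energy above the complex of the two partners in the gas phase is 10.0 kcal/mol at B3LYP-D3(BJ)/def2-SVP, 11.5 kcal/mol at B3LYP/6-31G(d), 10.6 kcal/mol at M06-2X/6-311+G(d,p), 8.1 kcal/mol at PBE0-D3(BJ)/def2-SVP and 11.1 kcal/mol at ωB97M-V/def2-TZVP. Does a surrounding medium alter the picture? Going from the gas phase to the SMD (solvation model based on density) continuum model of acetonitrile at B3LYP-D3(BJ)/def2-SVP, in electronic energy, raises the barrier, counted from the separated molecules, by 1.1 kcal/mol. Where does the step end? The calculation closes it with a reaction energy of -56.1 kcal/mol in electronic energy with zero-point energy between the minima at the two ends of the path at ωB97M-V/def2-TZVP//B3LYP-D3(BJ)/def2-SVP in the gas phase.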